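In `C[N:3]1[C:10](=[O:5])[C:2](=[O:6])[CH:7]=[C:9]1c1cccc(F)c1>>C/[N:3]=[C:9](\c1cccc(F)c1)[CH:7]=[C:2]=[O:6].[C-:10]#[O+:5]`, the ring nitrogen N3 carries a methyl group, the ring carbon C9 next to it carries a phenyl ring with fluorine at a meta position, and C7, the neighbour of C9, carries one hydrogen.

The step drawn here, read from left to right, is a loss of carbon monoxide from a pyrrole-2,3-dione to an imidoylketene.

The starting molecule `C[N:3]1[C:10](=[O:5])[C:2](=[O:6])[CH:7]=[C:9]1c1cccc(F)c1` is a five-membered ring of N3, C10, C2, C7 and C9. Two carbonyl groups stand side by side in it: C10 with O5 is the amide carbonyl on N3, and C2 with O6 is the ketone carbonyl next to it. C7 and C9 share the carbon-carbon double bond of the ring.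

Two bonds break: N3-C10 and C10-C2. These are the two ring bonds at C10, and their loss opens the ring and frees the pair C10 and O5 as carbon monoxide, `[C-:10]#[O+:5]`, drawn with a negative charge on C10 and a positive charge on O5. C10-O5 rises to a triple bond. The product side has no bond between a pair of atoms that was apart on the reactant side.

What remains of the ring is the open chain `C/[N:3]=[C:9](/[CH:7]=[C:2]=[O:6])c1cccc(F)c1`, which runs from N3 through C9, C7 and C2 to O6. N3-C9 rises to a double bond, and this is the imine part of the product. C7-C9 drops to a single bond. C2-C7 rises to a double bond, and C2 becomes the middle carbon of the ketene, between C7 and O6.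

A single level serves throughout, B3LYP-D3(BJ)/def2-SVP in the gas phase, for geometries and harmonic frequencies too; throughout this class one molecule becomes two; for both reaction energies the reactant side's energy is taken off the product side's: a difference between the separate, relaxed molecules of the two sides; each species counts as an ideal gas at 1 atm, 298.15 K. The correction of this step is -16.7 kcal/mol: its reaction energy is 41.3 kcal/mol in electronic energy and 24.6 kcal/mol in free energy. -13.2 kcal/mol is the entropy term by itself: splitting one molecule into two trades vibration for translation and rotation; beside the entropy term stands -3.5 kcal/mol of zero-point energy and thermal enthalpy. Across all classes, over 8,144 computed steps in which one molecule becomes two (none larger than 24 non-hydrogen atoms), around a median of -15.1 kcal/mol, four in five of the corrections lie from -17.1 kcal/mol to -13.3 kcal/mol; a step of an unknown class can go by this: take 15.1 kcal/mol off its electronic reaction energy, give or take 2.0 kcal/mol. That margin comes from the steps counted, most of which lose a small molecule, and does not hold for every class: many steps that split a molecule take off about 18 kcal/mol. In this class by itself 226 steps are counted: a median correction of -16.5 kcal/mol, with four in five from -17.0 kcal/mol to -15.8 kcal/mol; the step told here stands inside that range. The finer rule puts the reaction energy in free energy of a further step of the class at its electronic reaction energy less 16.5 kcal/mol, margin 0.7 kcal/mol, that range's farthest reach from its median; what the margin covers is the correction's spread, not the error of a reaction energy. On this step the coarser rule gives 26.2 kcal/mol against 24.6 kcal/mol computed: 1.6 kcal/mol apart, inside the coarser rule's margin of 2.0 kcal/mol. Worked with the class's median, 41.3 kcal/mol less 16.5 kcal/mol comes to 24.8 kcal/mol, 0.2 kcal/mol from the computed 24.6 kcal/mol, inside the class's margin of 0.7 kcal/mol; here the class's rule comes nearer. This step's electronic reaction energy is better taken from ωB97M-V/def2-TZVP, which on the same geometries gives +30.5 kcal/mol.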